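The forecaster saw the drawn structures, the bonds that change, the level and the medium; no number of the calculation lay before it, and the drawing itself gave no energy and no distance. The step as drawn is `o1cccc1[C@H]1[N:7](CCC[CH2:3][Br:8])[C@@H]([C@@H](C(C)C)/C(=N/O)C1)c1occc1>>C1[N+:7]2([CH2:3]CC1)[C@H](c1occc1)C/C(=N\O)[C@@H]([C@H]2c1occc1)C(C)C.[Br-:8]`. What happens here is a displacement of bromide by an amine of the same chain, which closes a ring. The reactant is built on a six-membered ring that holds one nitrogen, an oxime group and an isopropyl group. N7 is the nitrogen of that ring and bears a four-carbon chain, and the terminal carbon of this chain, C3, carries Br8. The two ring carbons bonded to N7 each bear a furyl group. In the product N7-C3 is a new bond, C3-Br8 is lost, and N7 carries a positive formal charge. The product holds a new five-membered ring, and bromide is the separate anion.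

The forecaster reasoned that a cation and an anion had to arise from a neutral molecule. It thought that the gas phase would leave the developing charges with only the attraction inside the forming ion pair. It expected the carbon-bromine bond to stretch beyond its normal length and the new nitrogen-carbon bond to be fairly advanced at the transition state. The forecaster judged that an unhindered primary carbon, a good leaving group and the tether should lower the barrier. It also thought that a tertiary amine would help to carry the positive charge. The two furyl-bearing carbons next to N7 and the nearby isopropyl group were expected to work against the closure. The forecaster assumed that the electron-withdrawing furyl groups would slightly weaken the nitrogen as a nucleophile. It thought that the tethered closure would be unable to reach a linear arrangement of nitrogen, carbon and bromine. The forecaster concluded with one figure for the barrier and one distance for each changing bond.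

The origin of both energies and geometries is OrbMol v2, a neural network potential. The scale is gas-phase free energy (298 K, 1 atm, low modes treated after Grimme), from the path's first minimum. For the ring closure, the calculation gives a 28.2 kcal/mol barrier. The blind forecast of 26.0 kcal/mol for the barrier came out 2.2 kcal/mol too low. The step as drawn has a reaction energy of 11.9 kcal/mol, from start to end of the path, where the products remain together as an ion pair. The path started from one initial conformer.

Next come the two changing bonds. GFN2-xTB gave the Wiberg bond orders. The product has an N7-C3 distance of 1.54 Å at the product end. The optimised saddle point shows an N7-C3 length of 1.99 Å at the saddle. The forecast of 2.05 Å for N7-C3 turned out 0.06 Å too long. The same structure gives N7-C3 with a bond order of 0.37 and C3-Br8 with a bond order of 0.50. On the bromine side, the reactant has C3-Br8 of length 1.95 Å at the reactant end. The saddle point shows C3-Br8 measuring 2.56 Å at the saddle point. The guess of 2.60 Å for C3-Br8 proved 0.04 Å too long. The potential mimics ωB97M-V/def2-TZVPD. The reaction energy is uphill only because nothing solvates the ions in the gas phase: in a polar solvent such a ring closure runs downhill, to the ammonium salt.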